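`COC(=O)[N-:8]/[N+:1](C)=[N:7]/C.[CH:9]#[CH:3]`

N7-C9 forms and N8-C3 forms, two new bonds that join the ends of a chain of three nitrogens to the two carbons of ethyne, and in the same step N7-N1 drops to a single bond while C9-C3 goes from a triple to a double bond. The nitrogen chain is `COC(=O)[N-:8]/[N+:1](C)=[N:7]/C`. Its middle atom, N1, carries a methyl group and a formal positive charge, and it is drawn with a double bond to N7 and a single bond to N8. N7, one end of the chain, carries the second methyl group. N8, the other end, carries a formal negative charge and a methoxycarbonyl group, attached through its carbonyl carbon. The two formal charges cancel, and the molecule as a whole is neutral. The other reactant is ethyne, `[CH:9]#[CH:3]`, whose carbons C9 and C3 each carry one hydrogen and nothing else. Its two ends are alike as drawn, while the two ends of the nitrogen chain differ, one bearing a methyl group and the other a methoxycarbonyl group. The product is `COC(=O)[N:8]1[N:1](C)[N:7](C)[CH:9]=[CH:3]1`, a five-membered ring that reads N8, N1, N7, C9, C3 on the way round: three nitrogens in a row and then two carbons. Every group stays on the atom that brought it. The methoxycarbonyl group sits on N8, the ring nitrogen joined to C3. One methyl group sits on N1, now the middle nitrogen of the ring, and the other on N7, the ring nitrogen joined to C9. C9 and C3 keep their hydrogens and are the two ends of the ring's one double bond. All three nitrogens are drawn neutral in the ring, each with three single bonds.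
For this reaction's class there is a card, counted over 36 reactions that we computed ourselves; as drawn, each is a 1,3-dipolar cycloaddition of an azimine to an alkyne, and each has a path that joins its two ends; all of them pair an azimine with an internal alkyne or ethyne. Energies are electronic energies at ωB97M-V/def2-TZVP//B3LYP-D3(BJ)/def2-SVP in the gas phase; a barrier counts from the separated molecules. From 8.0 kcal/mol to 21.5 kcal/mol run the middle eight tenths of the card's barriers; the median of all is 13.7 kcal/mol. As an estimate for a member left out, the median of the others has a mean absolute error of 3.5 kcal/mol; for 53% of the members it lies within two kcal/mol. The card's estimate for this reaction, made without it, comes to 13.8 kcal/mol. Computed for this reaction itself, the barrier is 11.7 kcal/mol. Against the card's middle eight tenths this barrier lies inside the span. The estimate missed by 2.1 kcal/mol, too high; that is smaller than the card's mean error of 3.5 kcal/mol. At the saddle point, for N7-C9 eight of ten of the card's reactions have 2.08 Å to 2.20 Å, the card estimates 2.16 Å, and the calculation gives 2.13 Å; for N8-C3 eight of ten of the card's reactions have 2.12 Å to 2.22 Å, the card estimates 2.19 Å, and the calculation gives 2.20 Å. As judged by how far its bonds have changed, the saddle point is early.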